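Bonds to make and break, by label, start from this drawing: `[CH2:7]=[NH+:8][CH2-:5].CN(C)[CH:9]=[CH2:4]>>CN(C)[C@H:9]1[CH2:5][NH:8][CH2:7][CH2:4]1`. The step drawn here, read from left to right, is a 1,3-dipolar cycloaddition of an azomethine ylide to an alkene. Two bonds form, C7-C4 and C5-C9, and none breaks. C7-N8 drops to a single bond, and C4-C9 drops to a single bond as well. The ylide is a three-atom chain of C7, N8 and C5: C7 is a methylene end double-bonded to N8, N8 carries one hydrogen and the formal plus charge, and C5 is a methylene end with the formal minus charge. The alkene has C4 as its methylene end, and C9 carries one hydrogen and the dimethylamino group. The product is a neutral five-membered ring running C9, C5, N8, C7, C4, with the dimethylamino group on C9, a stereocentre as drawn. The transition state is the exo one, with dimethylamino as the reference group, and its five reacting atoms form a ring. Every barrier here is an electronic energy at B3LYP-D3(BJ)/def2-SVP; the zero of every barrier is the separated molecules; the geometries are those optimised in the gas phase, and a solvent model enters by single-point energies on them. This step's barrier stands at 3.6 kcal/mol in the gas phase and at 6.5 kcal/mol in a conductor-like polarizable continuum model of acetonitrile, and the shift is +2.9 kcal/mol. With 112 steps of this class counted, the median shift of the barrier is +2.4 kcal/mol; eight of ten lie between +1.7 kcal/mol and +3.5 kcal/mol; this step belongs to those counted and lies within that span. Where a further step of this class comes in, the barrier in the conductor-like model of acetonitrile is estimated as the one in the gas phase plus 2.4 kcal/mol; the margin on that is 1.1 kcal/mol, the span's greatest distance from the median; that margin is on the change of medium alone. Taking this step as the case, 3.6 kcal/mol plus 2.4 kcal/mol is 6.0 kcal/mol; in the conductor-like model of acetonitrile the calculation finds 6.5 kcal/mol, a distance of 0.5 kcal/mol, inside the margin; without the 2.4 kcal/mol of the rule the gap is 2.9 kcal/mol.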